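What could the forecaster see? It saw the structures, the list of bonds that change, the level and the medium; the energies and geometries of the calculation stayed hidden from it. The step as drawn is `[H]/N=[C:2](\N)[N:1](N)[CH2:3][NH:8]O>>N[N:1]=[CH2:3].[H]/N=[C:2](\N)[NH:8]O`.

Read from the left, N1 carries an amino group, C2 and C3. C2 also bears an imine nitrogen and a second amino group, and C3 is a methylene group joined to N8, which bears a hydroxyl group. Read across the arrow, N8-C2 forms, N1-C2 and C3-N8 break, and C3-N1 rises to a double bond. The reacting atoms N1, C2, N8 and C3 form a ring of four atoms at the transition state. One product is `C=NN`, and the other, `[H]/N=[C:2](\N)[NH:8]O`, holds C2 on N8. What has to be known, then, is the cost of this reorganisation and the shape of the structure at its summit.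

The forecaster reasoned that a four-centred shift would carry a penalty at the transition state. It argued that the orbitals could not align well for all the bond changes at once. On the other side, the forecaster mistook C2, a weakly electrophilic guanidine carbon flanked by two nitrogens besides N1, for a strongly electrophilic one. It reasoned that N8 could therefore build its bond while the amidine unit eased the departure of N1. The forecaster judged the carbon-nitrogen bonds made and broken at C2 to be of nearly equal strength, and it expected a step close to thermoneutral. From these opposing considerations the forecaster inferred a figure for the barrier. It expected the breaking N1-C2 to stretch and the forming N8-C2 to stay somewhat shorter. A shift close to thermoneutral should have a central transition state, midway between the two ends.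

Now each item can be tested, and energy comes first. How high is the summit? Before an answer can mean anything, its terms must be fixed: unless something else is named, an energy here is an electronic energy at ωB97M-V/def2-TZVP on geometries from B3LYP-D3(BJ)/def2-SVP in the gas phase, and a barrier is counted from the minimum at the reactant end of the path. The calculation gives a 56.1 kcal/mol barrier in electronic energy above the minimum at the reactant end of the path at ωB97M-V/def2-TZVP//B3LYP-D3(BJ)/def2-SVP in the gas phase. The blind forecast of 38.0 kcal/mol for the barrier in electronic energy above the minimum at the reactant end of the path at ωB97M-V/def2-TZVP//B3LYP-D3(BJ)/def2-SVP in the gas phase came out 18.1 kcal/mol too low.

A height leaves the geometry open. How far has the breaking bond to N1 been stretched by the top? Computed values for N1-C2 run from an N1-C2 distance of 1.42 Å at the reactant end of the path to an N1-C2 distance of 2.18 Å at the transition state. The forecast of 1.95 Å for N1-C2 came out 0.23 Å too short.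

What about the bond that forms? It has to be approached from its other end. The calculation places an N8-C2 distance of 1.40 Å at the product end of the path beside an N8-C2 distance of 1.53 Å at the transition state. The forecast of 1.85 Å for N8-C2 came out 0.32 Å too long.

What of C3-N8, the second bond that breaks? The geometries give a C3-N8 distance of 1.46 Å at the reactant end of the path and a C3-N8 distance of 1.74 Å at the transition state.

Which motion carries the structure over the top? The saddle point has a single imaginary frequency of 557i cm-1. Of the stretching of the three forming and breaking bonds in the imaginary mode, C3-N8 makes up 58%, and of the stretching of the three forming and breaking bonds in the imaginary mode, N1-C2 makes up 39%. Of the stretching of the three forming and breaking bonds in the imaginary mode, N8-C2 makes up 4%.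

Distances and modes leave open how much bonding remains at the top, and that calls for a defined measure. By bond order is meant the Wiberg bond order in the IAO basis, by charge the IAO charge, at B3LYP-D3(BJ)/def2-SVP. The optimised structure carries a bond order of 0.84 for N8-C2 at the transition state and a bond order of 0.24 for N1-C2. Next to these stand a bond order of 0.59 for C3-N8 and a bond order of 1.31 for C3-N1.

Where has the charge moved? The calculation shows N8 with a charge of -0.25 e at the reactant end of the path and N8 with a charge of -0.03 e at the transition state. For the other nitrogen of the ring, the computed values are N1 with a charge of -0.17 e at the reactant end of the path and N1 with a charge of -0.43 e at the transition state.

Is the reorganisation split into separate events? Along the path the bonds change in one stage, and along the path N8-C2 changes before N1-C2. Likewise, along the path N8-C2 changes before C3-N8.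

How far along its way is each bond? N8-C2 has covered 77% of the way to its product bond order at the transition state, and N1-C2 has covered 77% of the way to its product bond order. C3-N8 has covered 42% of the way to its product bond order; at the transition state, N8-C2 is further along than C3-N8.

That leaves the look of the whole structure. The three forming and breaking bonds have made 65% of their change in bond order on average at the transition state. The blind forecast that the transition state would be central does not hold: this is a late transition state.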